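What happens to this bicyclic ketone when its saturated bridge leaves, and how high is the barrier? Let us start from the groups on and around the atoms that react, in the reaction as drawn: `CC(=O)[C:1]1=[CH:11][C@H:4]2[CH2:8][CH2:9][C@@H:7]1[C:2](C#N)=[C:10]2C#N>>CC(=O)[c:1]1[cH:11][cH:4][c:10](C#N)[c:2](C#N)[cH:7]1.[CH2:8]=[CH2:9]`. The step drawn here, read from left to right, is a retro-Diels-Alder loss of an alkene from a bicyclooctadiene to an arene.

The reactant has two bridgehead carbons, C4 and C7, each bearing one hydrogen, and three bridges of two atoms each join them. One bridge is made of two methylene groups, with C8 bonded to C4 and C9 bonded to C7. A second bridge holds the double bond between C11 and C1: C11 bears a hydrogen and is bonded to C4, while C1 bears the acetyl group and is bonded to C7. The third bridge holds the double bond between C10 and C2, each bearing a cyano group, with C10 bonded to C4 and C2 bonded to C7. C7 therefore has the acetyl-bearing carbon and a cyano-bearing carbon as neighbours, and C4 has a cyano-bearing carbon and C11.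

Two bonds break, C4-C8 and C7-C9, and both belong to the methylene bridge. C8-C9 rises to a double bond, and C8 and C9 leave as ethene, each bearing two hydrogens. What remains is a new six-membered arene ring of C1, C11, C4, C10, C2 and C7, in which C4-C11, C4-C10, C1-C7 and C7-C2 gain double-bond character, and C4 and C7 now bear only their hydrogen beside their two ring neighbours.

Gas phase, electronic energies, barriers from the reactant at its lowest located minimum; the geometries come from B3LYP-D3(BJ)/def2-SVP. 32.3 kcal/mol at B3LYP/def2-SVP, 30.9 kcal/mol at B3LYP-D3(BJ)/def2-SVP: this step's barrier moves by -1.4 kcal/mol between the two. The 124 steps of its class computed alike show -1.1 kcal/mol in the median for that change, eight of ten between -1.5 kcal/mol and -0.8 kcal/mol: this step lies inside that span. In eight of ten or more of these steps the class's median, added to the barrier at B3LYP/def2-SVP, gave the barrier at B3LYP-D3(BJ)/def2-SVP to within 0.4 kcal/mol: on a next step of the class computed alike allow for that much. With nothing added this step's barriers at B3LYP/def2-SVP and at B3LYP-D3(BJ)/def2-SVP lie 1.4 kcal/mol apart; once the median is added the distance is 0.3 kcal/mol (the sum: 31.2 kcal/mol): within the allowance. This step belongs to the 124 steps counted.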